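The bonds to be made in `C/[C:3](C1CC1)=[S+:9]\[O-:2].CC(=O)[C:6]#[CH:7]>>CC(=O)[C:6]1=[CH:7][C@@:3](C)(C2CC2)[S:9][O:2]1` are C3-C7 and O2-C6. The step drawn here, read from left to right, is a 1,3-dipolar cycloaddition of a sulfine (a thiocarbonyl oxide) to an alkyne. This sulfine has two forms, and this step starts from the one with the larger group on carbon across from the oxygen; its barrier and reaction energy count from that form alone. The sulfine `C/[C:3](=[S+:9]\[O-:2])C1CC1` has a carbon-sulfur double bond, C3-S9, with a formal positive charge on S9 and a formal negative charge on O2, the oxygen bonded to S9. C3 carries a methyl group and a cyclopropyl group. The alkyne `[CH:7]#[C:6]C(C)=O` is terminal: C7 carries a hydrogen, and C6, the other end of the triple bond, carries an acetyl group. C3-C7 joins the sulfine carbon to the alkyne carbon with the hydrogen, and O2-C6 joins the oxygen to the alkyne carbon with the acetyl group. C3-S9 drops to a single bond, and C7-C6 is a double bond in the product `CC(=O)[C:6]1=[CH:7][C@@:3](C)(C2CC2)[S:9][O:2]1`. That product is an uncharged five-membered ring of C3, C7, C6, O2 and S9, in which C3 is a stereocentre bearing four different groups. One level serves throughout, B3LYP-D3(BJ)/def2-SVP, and the energies are electronic; barriers are heights above the separated molecules; every structure stays as optimised in the gas phase; a solvent model changes the energy alone. This step has a barrier of 9.3 kcal/mol in the gas phase and one of 11.9 kcal/mol in a conductor-like polarizable continuum model of acetonitrile: a change of +2.6 kcal/mol. In the class as counted, 695 steps, this change of medium moves the barrier by +3.1 kcal/mol in the median; +1.5 kcal/mol to +4.2 kcal/mol covers eight of ten steps; this step is one of the counted; it lies within that span. Turning to a further step of this class, the class's rule gives that step's barrier in the conductor-like model of acetonitrile as the one in the gas phase plus 3.1 kcal/mol, the margin being 1.6 kcal/mol, the span's greatest distance from the median; the margin is as wide as the shift scatters in the class and says nothing of a model's accuracy; with 1.6 kcal/mol of margin on 3.1 kcal/mol, eight cases of ten share the sign of the shift, while its size runs from +1.5 kcal/mol to +4.2 kcal/mol. Worked through for this step, 9.3 kcal/mol plus 3.1 kcal/mol equals 12.4 kcal/mol, and the calculation in the conductor-like model of acetonitrile has 11.9 kcal/mol, and that leaves 0.5 kcal/mol, inside the margin; without the 3.1 kcal/mol of the rule the gap is 2.6 kcal/mol. The def2-SVP basis is too small for the bonds of oxidised sulfur. With the geometries unchanged, a better level, ωB97M-V/def2-TZVP, gives this step a gas-phase barrier of 19.7 kcal/mol.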